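In `COC(=O)[C:7]#[N+:3][S-:2].c1coc([C:8]2=[CH:4]CCC2)c1>>COC(=O)[C:7]1=[N:3][S:2][C@:8]2(c3ccco3)CCC[C@H:4]12`, C7-C4 and S2-C8 have to be made, and the triple bond C7-N3 and the double bond C4-C8 each have to give up one of their bonds.

As drawn, from left to right, this step is a 1,3-dipolar cycloaddition of a nitrile sulfide to an alkene.

What does the nitrile sulfide `COC(=O)[C:7]#[N+:3][S-:2]` bring? C7 is triply bonded to N3, and N3 is singly bonded to S2. N3 carries a formal positive charge and S2 a formal negative charge. C7 bears a methyl ester group, joined through its carbonyl carbon, and has no hydrogen.

What does the alkene `[CH:4]1=[C:8](c2ccco2)CCC1` bring? Its double bond C4-C8 lies in a carbocycle of five atoms, and the three other ring atoms are methylene groups. C8 bears a furan ring, joined through the furan carbon next to the ring oxygen, and has no hydrogen. C4 bears one hydrogen.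

Which end meets which? As drawn, the ester-bearing C7 bonds to C4, the carbon with the hydrogen. S2 bonds to C8, the carbon with the furan ring.

What becomes of the bonds already present? C4-C8 drops to a single bond. C7-N3 is drawn as a triple bond on the left and as a double bond on the right. The formal charges on N3 and S2 are absent from the product as drawn.

What is new in the product? A ring of five atoms, C7, N3, S2, C8 and C4, now shares C4-C8 with the carbocycle. C8 bears S2 beside the furan ring, and C4 bears C7 beside its hydrogen. Both are drawn as stereocentres.

Electronic energies in the gas phase, barriers from the complex of the two partners; both levels on geometries from B3LYP-D3(BJ)/def2-SVP. The two molecules first bind to a complex that lies 11.3 kcal/mol below them at B3LYP-D3(BJ)/def2-SVP; the saddle point lies above that complex and 0.6 kcal/mol below the separated molecules: hence the barriers here count from the complex. The depth of the complex is no sharp number here: in a double-zeta basis close partners borrow each other's basis functions, and that lowers both the complex and the transition state by a few kcal/mol against the separated molecules. The barrier of this step: 10.7 kcal/mol at B3LYP-D3(BJ)/def2-SVP; 14.8 kcal/mol at ωB97M-V/def2-TZVP; the move, +4.1 kcal/mol. The class's own record, 667 steps computed alike: a median move of +2.8 kcal/mol, eight of ten from +1.7 kcal/mol to +4.0 kcal/mol: this step lies over the upper end of that span. What to allow for on a next step of this class computed alike: 1.2 kcal/mol around the barrier at B3LYP-D3(BJ)/def2-SVP with the class's median added, as in eight of ten or more of these steps. On this step itself 10.7 kcal/mol with the median added gives 13.5 kcal/mol, 1.3 kcal/mol from the 14.8 kcal/mol at ωB97M-V/def2-TZVP: outside that allowance; without the median added the miss is 4.1 kcal/mol; this step is one of the 667 steps counted.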